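`N#CC[C:5]1=[C:7](Cl)[CH2:1][O:8][C:9](=O)[CH2:2]1`

How high is the barrier for this ring to lose carbon dioxide, and how far does the number differ from one level of theory to another?

Let us start with the drawing. The ring has six members: C5, C7, C1, O8, C9 and C2. C5 carries a cyanomethyl group and is double-bonded to C7, and C7 carries the chlorine. C1 is a methylene joined to the ring oxygen O8. C2 is a methylene joined to the carbonyl carbon C9, and it closes the ring back to C5.

The step as drawn is `N#CC[C:5]1=[C:7](Cl)[CH2:1][O:8][C:9](=O)[CH2:2]1>>N#CC[C:5]([C:7](Cl)=[CH2:1])=[CH2:2].O=[C:9]=[O:8]`.

As drawn, from left to right, this step is a retro-hetero-Diels-Alder loss of carbon dioxide from a 3,6-dihydro-2-pyranone to a diene.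

Two bonds break, C2-C9 and C1-O8. C2-C5 rises to a double bond, and so does C7-C1. C5-C7 drops to a single bond. O8-C9 rises to a double bond, and that carbon and oxygen leave as carbon dioxide. The cyanomethyl group stays on C5 and the chlorine stays on C7.

The saddle point and the minima on both sides were optimised at B3LYP-D3(BJ)/def2-SVP. Energies at B3LYP-D3(BJ)/6-31G(d) and PBE0-D3(BJ)/def2-SVP are single points on those same geometries. That leaves two open questions. Which way does each of those two levels shift the barrier, and by how much? And what barrier does each level give for this one saddle point?

For this step, barriers are counted from the reactant at its lowest located minimum; unless something else is named they are given in electronic energy, in the gas phase, at B3LYP-D3(BJ)/def2-SVP.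

Take the basis set change on the same B3LYP-D3(BJ) name to begin with. Set against B3LYP-D3(BJ)/def2-SVP, B3LYP-D3(BJ)/6-31G(d)//B3LYP-D3(BJ)/def2-SVP lowers the barrier, counted from the reactant at its lowest located minimum, by 1.1 kcal/mol, both in electronic energy in the gas phase.

Now the other name. Set against B3LYP-D3(BJ)/def2-SVP, PBE0-D3(BJ)/def2-SVP//B3LYP-D3(BJ)/def2-SVP raises the barrier, counted from the reactant at its lowest located minimum, by 5.6 kcal/mol, both in electronic energy in the gas phase.

Next come the barriers themselves. The barrier in electronic energy above the reactant at its lowest located minimum in the gas phase, always with the saddle point and the minima on both sides as optimised at B3LYP-D3(BJ)/def2-SVP, comes to 43.7 kcal/mol at B3LYP-D3(BJ)/def2-SVP, 42.6 kcal/mol at B3LYP-D3(BJ)/6-31G(d) and 49.3 kcal/mol at PBE0-D3(BJ)/def2-SVP.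

What separates the ring from the diene and carbon dioxide once the two products stand apart? The calculation places the step at a reaction energy of 2.7 kcal/mol in electronic energy between the separate, relaxed molecules of the two sides at B3LYP-D3(BJ)/def2-SVP in the gas phase. Beside that stands a reaction energy of 3.5 kcal/mol in electronic energy between the separate, relaxed molecules of the two sides at B3LYP-D3(BJ)/6-31G(d)//B3LYP-D3(BJ)/def2-SVP in the gas phase. The remaining entry is a reaction energy of 9.8 kcal/mol in electronic energy between the separate, relaxed molecules of the two sides at PBE0-D3(BJ)/def2-SVP//B3LYP-D3(BJ)/def2-SVP in the gas phase.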